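`c1csc([C:5]#[N+:3][O-:4])c1.CS[C:9]#[C:1]C`

Student: I see several numbers quoted for one saddle point, so what does "the barrier" of this step mean?

Tutor: Start with the ring of five atoms in which the bonds change, C5, N3, O4, C1 and C9, and read it off the reaction as drawn: `c1csc([C:5]#[N+:3][O-:4])c1.CS[C:9]#[C:1]C>>CS[c:9]1[c:5](-c2cccs2)[n:3][o:4][c:1]1C`. In the left-hand molecule C5 is triply bonded to N3, N3 carries the oxygen O4, and C5 bears the thiophene ring. The partner has a triple bond between C9 and C1, with the methylthio group on C9 and the methyl group on C1. Two bonds form, C5-C9 and O4-C1, and they close the ring. The step drawn here, read from left to right, is a 1,3-dipolar cycloaddition of a nitrile oxide to an alkyne.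

What is open is plain: how high does the saddle point stand, in which kind of energy, and counted from which zero? Unless the sentence names something else, read every energy as electronic energy at ωB97M-V/def2-TZVP on geometries from B3LYP-D3(BJ)/def2-SVP in the gas phase and every barrier as measured from the separated molecules. Counted that way, the step has a 13.4 kcal/mol barrier above the separated molecules, in electronic energy at ωB97M-V/def2-TZVP//B3LYP-D3(BJ)/def2-SVP in the gas phase. Next comes a 13.9 kcal/mol barrier above the separated molecules, in electronic energy with zero-point energy at ωB97M-V/def2-TZVP//B3LYP-D3(BJ)/def2-SVP in the gas phase. Enthalpy is the following kind, and there the step has a 13.5 kcal/mol barrier above the separated molecules, in enthalpy at ωB97M-V/def2-TZVP//B3LYP-D3(BJ)/def2-SVP in the gas phase.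

The free energy of activation is the difference in Gibbs free energy between the saddle point and the starting point, the quantity that enters the rate constant of the step. On that footing the step has a 26.9 kcal/mol barrier above the separated molecules, in free energy (harmonic, 1 atm) at ωB97M-V/def2-TZVP//B3LYP-D3(BJ)/def2-SVP in the gas phase. The treatment of the low modes enters next, with a 27.6 kcal/mol barrier above the separated molecules, in free energy (low modes after Grimme, 1 atm) at ωB97M-V/def2-TZVP//B3LYP-D3(BJ)/def2-SVP in the gas phase. The standard state is the last choice, and the harmonic route ends at a 25.0 kcal/mol barrier above the separated molecules, in free energy (harmonic, 1 M) at ωB97M-V/def2-TZVP//B3LYP-D3(BJ)/def2-SVP in the gas phase. Beside it stands a 25.7 kcal/mol barrier above the separated molecules, in free energy (low modes after Grimme, 1 M) at ωB97M-V/def2-TZVP//B3LYP-D3(BJ)/def2-SVP in the gas phase.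

From where is the barrier counted? The minimum at the reactant end of the path, the complex of the two partners, is a zero of its own. From that minimum the step has a 19.3 kcal/mol barrier above the complex of the two partners, in electronic energy at ωB97M-V/def2-TZVP//B3LYP-D3(BJ)/def2-SVP in the gas phase. Beside it in free energy stands a 20.5 kcal/mol barrier above the complex of the two partners, in free energy (harmonic, 1 M) at ωB97M-V/def2-TZVP//B3LYP-D3(BJ)/def2-SVP in the gas phase. How far apart do the two zeros lie? Counted from the complex of the two partners the barrier in electronic energy at B3LYP-D3(BJ)/def2-SVP in the gas phase is 8.5 kcal/mol higher than counted from the separated molecules. The depth of the complex is no sharp number here: in a double-zeta basis close partners borrow each other's basis functions, and that lowers both the complex and the transition state by a few kcal/mol against the separated molecules.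

Where does the step lead? It ends at `CSc1c(-c2cccs2)noc1C`, with the ring closed. The path has a reaction energy of -72.9 kcal/mol between the minima at the two ends of the path, in electronic energy at B3LYP-D3(BJ)/def2-SVP in the gas phase. The step shows a reaction energy of -79.9 kcal/mol between the minima at the two ends of the path, in electronic energy at ωB97M-V/def2-TZVP//B3LYP-D3(BJ)/def2-SVP in the gas phase.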